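Begin with the drawn structures: `OC[C@H](c1cc2ccc(O)cc2cn1)[OH:8].Cn1cc[n+:5]([C:1](C)=O)c1.C[C:2](=O)[O-:9]>>C[C:1](=O)[O:8][C@H](CO)c1cc2ccc(O)cc2cn1.C[C:2](=O)[OH:9].Cn1cc[n:5]c1`.

Reading the left side, O8 and H8 make up the hydroxyl group on the carbon of the substrate that also carries the fused ring system and a hydroxymethyl group. A further hydroxyl group stands on the fused rings, and neither of these two changes in the drawing. The acetyl methylimidazolium has its positive charge drawn on N5, and N5 is bonded to the acetyl carbon C1. The acetate has its negative charge drawn on O9, and O9 is bonded to C2. On the right, C1 is bonded to O8 in an ester group, the former H8 sits on O9, and N5 carries no acetyl group. The bonds to watch: O8-C1 forms, H8-O9 forms, C1-N5 breaks, O8-H8 breaks.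

The change drawn is an acyl transfer from an acyl imidazolium ion to an alcohol, with a carboxylate taking the proton.

The forecaster had the structures, the bonds that change, the method and the questions, but no number. The forecaster pictured O8 attacking C1 with the acetate taking H8 as a general base. It reasoned that the reactants would sit as a tight ion pair in the gas phase. It expected the attraction in that pair to be partly lost at the transition state. The forecaster argued that the acetyl group should be very electrophilic, with the cationic ring as an excellent leaving group. It thought C1-N5 would be long and weak for an amide-like link. The forecaster judged that the acetate should be a strong base in the gas phase. These points should pull the barrier down, the forecaster reasoned. It also reasoned that the ordered alignment of three bodies should push the barrier up.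

For the transition state, the forecaster pictured oxygen addition coupled with proton transfer, giving a tetrahedral-like structure. It reasoned that H8 should have largely passed to O9 because an alkoxide-like oxygen would be much more basic than the acetate, but as a driving force that is backwards: greater basicity at O8 opposes the transfer, and does not by itself fix where H8 sits at the transition state. H8-O9 should then be only slightly stretched beyond a normal hydroxyl bond, the forecaster concluded. It expected C1-N5 to be stretched but unbroken, with C1 pyramidalising.

Now the calculation.

The neural network potential OrbMol v2 produced both geometries and energies. The potential stands in for ωB97M-V/def2-TZVPD. Electronic energies were corrected by a small network taught on like steps at the potential's target DFT level. Barriers are counted from the starting minimum, in gas-phase electronic energy; in that minimum the molecules lie together as a single complex.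

How high is the step? The climb comes out as a barrier of 5.2 kcal/mol. The blind forecast of 12.0 kcal/mol for the barrier lies 6.8 kcal/mol over the calculated value. Next comes a reaction energy of -19.0 kcal/mol from start to end of the path, with the products together as one complex. Just one starting conformer and arrangement of the partners was followed.

Now the geometry, one bond at a time. GFN2-xTB supplied the Wiberg bond orders.

Take the proton H8. The reactant picture has O8-H8 measuring 1.00 Å at the reactant end, and the transition state has an O8-H8 distance of 1.18 Å at the transition state. On the acceptor side, the product picture has H8-O9 of length 0.98 Å at the path's end. The transition state shows H8-O9 measuring 1.22 Å. The forecast of 1.10 Å for H8-O9 is 0.12 Å shorter than the calculated value. The bond orders in that same picture are a bond order of 0.40 for O8-H8 and a bond order of 0.41 for H8-O9. Inside the acetate, the transition state has a bond order of 1.30 for C2-O9.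

Then the new ester link. The transition state shows an O8-C1 separation of 1.92 Å at the transition state and a bond order of 0.33 for O8-C1. The product picture has O8-C1 measuring 1.37 Å at the path's end.

That leaves the bond to the ring nitrogen. The reactant picture has C1-N5 of length 1.48 Å at the start of the path. At the transition state the calculation shows a bond order of 0.81 for C1-N5 in the transition structure and a C1-N5 distance of 1.52 Å at the transition state. The forecast of 1.62 Å for C1-N5 is 0.10 Å longer than the calculated value. Zero-point energy is missing from the electronic energies, while a hydrogen moves in this step. The drawing leaves out a hydrogen bond from a hydroxyl hydrogen that stays on its atom to O9, present at all three points. The path ends with the imidazole off the carbon, and a shallow adduct in between cannot be ruled out at the reference level.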